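I begin with what the forecaster could see: the structures, the bonds that change, the level, the medium and the question asked. It could see no number of the calculation. I have the same drawing, so I start there. The step as drawn: `O=[S:5]1(=O)[CH2:9][C:4](C(F)(F)F)=[CH:6][C@H:8]1c1ccccc1>>O=[S:5]=O.FC(F)(F)[C:4](=[CH2:9])/[CH:6]=[CH:8]\c1ccccc1`.

The step drawn here, read from left to right, is a cheletropic loss of sulfur dioxide from a 3-sulfolene to a diene.

I read the left side. The ring has five atoms: S5, C9, C4, C6 and C8. S5 carries two oxygen atoms and is bonded to C9 and to C8. C9 is a methylene end. C8 carries the phenyl group and one hydrogen. C4 carries the trifluoromethyl group and is double-bonded to C6. Now the right side. S5 leaves with its two oxygen atoms. C9-S5 breaks. C8-S5 breaks. C9-C4 rises to a double bond. C6-C8 rises to a double bond. C4-C6 drops to a single bond. The four ring carbons stay joined as a chain, so the phenyl group ends up on one end of the diene.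

What would the forecaster make of that? It reasoned that two carbon-sulfur bonds would have to be largely broken before the new double bonds had developed. The forecaster thought that this cost would show up as a thermal barrier. It reasoned that conjugation of the product diene with the phenyl ring would take something off that barrier. Then the lengths. The forecaster reasoned that partial cleavage of C8-S5 would put radical or allylic character on a benzylic carbon. It argued that the phenyl ring would stabilise that character. C8-S5 should therefore be the longer bond at the saddle point. The forecaster reasoned that the unsubstituted methylene at C9 would leave C9-S5 the shorter bond. And the look of the saddle point? The forecaster pictured both bonds stretched well past their normal length with the diene not yet planar. It concluded that the transition state should lie in the middle of the path.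

Now I turn to the calculation. I take the methylene side. The starting ring has C9-S5 at 1.84 Å at the reactant end of the path. Next comes C9-S5 at 2.24 Å at the transition state. The forecast of 2.25 Å for C9-S5 was 0.01 Å too long, which counts as a hit. Then the phenyl side. The same ring has C8-S5 at 1.89 Å at the reactant end of the path. From there I reach C8-S5 at 2.53 Å at the transition state. The forecast of 2.55 Å for C8-S5 was 0.02 Å too long, which counts as a hit.

I want the electrons too. Charges are IAO charges and bond orders are Wiberg bond orders in the IAO basis, at B3LYP-D3(BJ)/def2-SVP. How far has each bond come? The breaking bonds show a bond order of 0.38 for C9-S5 at the transition state and a bond order of 0.23 for C8-S5. C9-S5 has covered 49% of the way to its product bond order, and C8-S5 has covered 69% of the way to its product bond order. The carbon skeleton shows a bond order of 1.33 for C9-C4, a bond order of 1.38 for C6-C8 and a bond order of 1.46 for C4-C6. S5 carries a charge of 1.89 e on S5 at the reactant end of the path and then a charge of 1.49 e on S5 at the transition state. Along the path the bonds change in one stage. On average the two breaking bonds stand at 59% of their change in bond order at the transition state. The blind forecast that the transition state would be central holds: the saddle point is central.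

Last, the height. Energies are given in electronic energy at ωB97M-V/def2-TZVP//B3LYP-D3(BJ)/def2-SVP in the gas phase, unless something else is named, and a barrier is counted from the minimum at the reactant end of the path. I note a reaction energy in electronic energy between the minima at the two ends of the path at ωB97M-V/def2-TZVP//B3LYP-D3(BJ)/def2-SVP in the gas phase that comes to 12.7 kcal/mol. Now the climb. The barrier in electronic energy above the minimum at the reactant end of the path in the gas phase, always with the saddle point and the minima on both sides as optimised at B3LYP-D3(BJ)/def2-SVP, comes to 19.6 kcal/mol at B3LYP-D3(BJ)/def2-SVP, 28.5 kcal/mol at M06-2X/6-311+G(d,p), 30.5 kcal/mol at ωB97X-D/6-311+G(d,p), 29.4 kcal/mol at ωB97X-D/def2-SVP and 34.9 kcal/mol at ωB97M-V/def2-TZVP. The blind forecast of 30.0 kcal/mol for the barrier in electronic energy above the minimum at the reactant end of the path at ωB97M-V/def2-TZVP//B3LYP-D3(BJ)/def2-SVP in the gas phase was 4.9 kcal/mol too low.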